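Two bonds have to be made and two broken in `FC(F)[CH2:7][OH:6].C/[N:9]=[CH:2]/CC(F)(F)F>>FC(F)[CH:7]=[O:6].C[NH:9][CH2:2]CC(F)(F)F`: H7-C2 and H6-N9 form, while H7-C7 and O6-H6 break. The step drawn here, read from left to right, is an uncatalysed transfer of two hydrogens from an alcohol to an imine. In the drawn structures, C7 carries O6, H7 and the difluoromethyl group, and O6 carries H6. In the imine, N9 bears a methyl group and C2 bears the trifluoroethyl group. H7 passes from C7 to C2, and H6 passes from O6 to N9. C7-O6 rises to a double bond, and C2-N9 drops to a single bond.

The saddle point of this step and the minima on both sides were optimised at B3LYP-D3(BJ)/def2-SVP, and every other level in this discussion is a single point on those geometries. How high is the barrier at each of these levels, and how far does the number differ from one level to another? What becomes of the reaction energy? Here the level is B3LYP-D3(BJ)/def2-SVP in the gas phase, energies are told in electronic energy and a barrier is measured from the separated molecules, save where something else is named.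

Start with the shifts, each counted against the level of the geometries. What does B3LYP/6-31G(d) do to the barrier? Set against B3LYP-D3(BJ)/def2-SVP, B3LYP/6-31G(d)//B3LYP-D3(BJ)/def2-SVP raises the barrier, counted from the separated molecules, by 8.4 kcal/mol; both barriers are in electronic energy in the gas phase. Next, M06-2X/6-31G(d) carries the same basis set under another functional. Which way does the barrier shift there? Set against B3LYP-D3(BJ)/def2-SVP, M06-2X/6-31G(d)//B3LYP-D3(BJ)/def2-SVP raises the barrier, counted from the separated molecules, by 8.8 kcal/mol; both barriers are in electronic energy in the gas phase. Then M06-2X/def2-TZVP keeps that functional and changes the basis set. What is the shift now? Set against B3LYP-D3(BJ)/def2-SVP, M06-2X/def2-TZVP//B3LYP-D3(BJ)/def2-SVP raises the barrier, counted from the separated molecules, by 12.6 kcal/mol; both barriers are in electronic energy in the gas phase. The remaining single point, PBE0-D3(BJ)/def2-SVP, has the basis set of the geometries' own level. How far does it move the number? Set against B3LYP-D3(BJ)/def2-SVP, PBE0-D3(BJ)/def2-SVP//B3LYP-D3(BJ)/def2-SVP moves the barrier, counted from the separated molecules, by 0.7 kcal/mol: the two values count as about the same; both barriers are in electronic energy in the gas phase.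

The barriers themselves remain, in the same order of levels, behind the value of the geometries' own level. As computed, on the geometries optimised at B3LYP-D3(BJ)/def2-SVP, the saddle point's and those of the minima on both sides, the barrier in electronic energy above the separated molecules in the gas phase comes to 18.1 kcal/mol at B3LYP-D3(BJ)/def2-SVP, 26.5 kcal/mol at B3LYP/6-31G(d), 26.9 kcal/mol at M06-2X/6-31G(d), 30.7 kcal/mol at M06-2X/def2-TZVP and 17.4 kcal/mol at PBE0-D3(BJ)/def2-SVP.

Now the reaction energies, from the alcohol and the imine to `O=CC(F)F` and `CNCCC(F)(F)F`. Read from left to right, the step carries a 1.3 kcal/mol reaction energy between the separate, relaxed molecules of the two sides, in electronic energy at B3LYP-D3(BJ)/def2-SVP in the gas phase. The computed values continue with a 1.3 kcal/mol reaction energy between the separate, relaxed molecules of the two sides, in electronic energy at B3LYP/6-31G(d)//B3LYP-D3(BJ)/def2-SVP in the gas phase and with a 1.8 kcal/mol reaction energy between the separate, relaxed molecules of the two sides, in electronic energy at M06-2X/6-31G(d)//B3LYP-D3(BJ)/def2-SVP in the gas phase. The series ends with a 4.5 kcal/mol reaction energy between the separate, relaxed molecules of the two sides, in electronic energy at M06-2X/def2-TZVP//B3LYP-D3(BJ)/def2-SVP in the gas phase and with a 1.5 kcal/mol reaction energy between the separate, relaxed molecules of the two sides, in electronic energy at PBE0-D3(BJ)/def2-SVP//B3LYP-D3(BJ)/def2-SVP in the gas phase.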